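We start at the reactant end, with nothing yet changed. On the left of the board we have `Fc1cccc([C:6]#[N+:9][O-:2])c1`: an aryl ring carrying a fluorine, and on it a linear unit in which C6 is triply bonded to N9, and N9, formally positive, carries the formally negative O2. On the right we have `CC/[CH:3]=[CH:7]/C=O`: an ethyl group on C3, a double bond to C7, and the aldehyde group on C7. The product we are heading for is `CC[C@@H:3]1[O:2][N:9]=[C:6](c2cccc(F)c2)[C@H:7]1C=O`, a ring of five atoms as drawn, made of C3, O2, N9, C6 and C7.

Let us read off what has to happen. C6-C7 forms, and O2-C3 forms. C6-N9 drops to a double bond, and C7-C3 drops to a single bond. The ethyl group and the aldehyde group end up on neighbouring ring carbons, and the aryl group stays on C6.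

What do we want to know? Where on the path does the transition state lie, and how high is it? How far have the two new bonds come when we get there? Does the path pass through anything on the way, or does it run straight through?

We need two conventions on the board. For energies: barriers are counted from the complex of the two partners; unless something else is named they are given in electronic energy, in the gas phase, at B3LYP-D3(BJ)/def2-SVP. For the electronic bookkeeping: the charges are IAO charges and the bond orders are of Wiberg's kind, in the IAO basis.

Now we walk along the path and watch the two gaps, the one between C6 and C7 and the one between O2 and C3. On the location of the saddle point, the transition state lies at 40% of the stretch of the path in which the bonds change. We stop there and look at both contacts: 40% into the stretch of the path in which the bonds change, the electronic energy at B3LYP-D3(BJ)/def2-SVP in the gas phase stands at 15.1 kcal/mol above the complex of the two partners; C6-C7 is 2.25 Å long (bond order 0.28), O2-C3 is 2.17 Å long (0.27). The climb, then, comes out as a 15.1 kcal/mol barrier in electronic energy above the complex of the two partners at B3LYP-D3(BJ)/def2-SVP in the gas phase. On the same geometries, the second method gives a 17.3 kcal/mol barrier in electronic energy above the complex of the two partners at ωB97M-V/def2-TZVP//B3LYP-D3(BJ)/def2-SVP in the gas phase.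

How do the two new bonds compare at this point? In the calculation, O2-C3 and C6-C7 are about equally far along at the transition state. And how does the saddle point stand between the two ends? Here judged by how far the bond changes have come, the transition state is early.

What about the form of the whole path? The computed profile says that the path runs in one stage.

What remains is the product end. We keep our eyes on the same two distances and on the energy, now that the ring atoms are closing on their final places: 96% into the stretch of the path in which the bonds change, the electronic energy at B3LYP-D3(BJ)/def2-SVP in the gas phase stands at 18.1 kcal/mol below the complex of the two partners; C6-C7 is 1.64 Å long (bond order 0.90), O2-C3 is 1.60 Å long (0.82).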